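Notes to self on the four-ring closure between `NC(=O)O` and `O=C=NO`. With labels the two reactants read `N[C:4](O)=[O:5]` and `O=[C:6]=[N:1]O`, and the product is `N[C@:4]1(O)[O:5][C:6](=O)[N:1]1O`.

Reading the drawings. In the carbamic acid, C4 carries an amino group, a hydroxyl group and a double bond to O5. In the other reactant, C6 sits between an oxygen and N1, drawn with a double bond to both, and N1 carries a hydroxyl group. In the product C4 is bonded to N1 and O5 is bonded to C6, so a ring of four atoms is drawn: C4, O5, C6, N1. Two bonds form: C4-N1 is a new bond, and O5-C6 is a new bond. To make room for them, C4-O5 drops to a single bond and N1-C6 drops to a single bond. The outer oxygen on C6 stays doubly bonded, and C4 ends up with four different neighbours, which is where the stereocentre in the product comes from. At the transition state the reacting atoms form a ring of four atoms.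

How high is the climb from the pair of reactants to that ring? Convention to keep in mind: energies are given in electronic energy at ωB97M-V/def2-TZVP//B3LYP-D3(BJ)/def2-SVP in the gas phase, unless something else is named, and a barrier is counted from the complex of the two partners. For this closure the calculation finds a barrier of 25.9 kcal/mol in electronic energy above the complex of the two partners at ωB97M-V/def2-TZVP//B3LYP-D3(BJ)/def2-SVP in the gas phase. What does the product end look like in energy? The path comes with a reaction energy of 8.5 kcal/mol in electronic energy between the minima at the two ends of the path at ωB97M-V/def2-TZVP//B3LYP-D3(BJ)/def2-SVP in the gas phase. As for where the top lies along the path, the saddle point is central.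

Now the question I really want to keep: what number was available from related reactions alone, with nothing done on this case?

The class is defined by the bonds that form and change their bond order (C4-N1 and O5-C6 form, and C4-O5 and N1-C6 change their bond order), by two reactant molecules and by the RGD1 data set, computed anew at B3LYP-D3(BJ)/def2-SVP; nothing else is shared by rule. The numbers of the class are counted over the 34 reactions of this class from the RGD1 data set that we have computed anew, each with a path of our own that joins its two ends.

The anchor is a median barrier of the class of 41.6 kcal/mol in electronic energy above the complex of the two partners. Toward the bottom of the spread stands a 10th-percentile barrier of the class of 26.3 kcal/mol. Used on this reaction, the class card's estimate of 42.1 kcal/mol for the barrier in electronic energy above the complex of the two partners at ωB97M-V/def2-TZVP//B3LYP-D3(BJ)/def2-SVP in the gas phase, made without this reaction, came out 16.2 kcal/mol too high. How good is the card when tested on its own set? That test gives a mean absolute error of 10.0 kcal/mol for the card's own estimate of the barrier in electronic energy (the median of the other members), each member left out in turn.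

Lengths next, starting with what the set offers. For O5-C6 there is a median O5-C6 length of 1.83 Å at the transition states of the class, framed by a 10th-percentile O5-C6 length of 1.61 Å and a 90th-percentile O5-C6 length of 2.16 Å. For the other forming bond I only have a 10th-percentile C4-N1 length of 1.54 Å. Applied to this case, the class card's estimate of 1.94 Å for C4-N1 at the transition state, made without this reaction, came out 0.09 Å too short. Likewise, the class card's estimate of 1.84 Å for O5-C6 at the transition state, made without this reaction, came out 0.35 Å too long. The optimised saddle point itself has C4-N1 at 2.03 Å and O5-C6 at 1.49 Å at the transition state. Which of the two new bonds has come further there? A note on terms: by bond order is meant the Wiberg bond order in the IAO basis, at B3LYP-D3(BJ)/def2-SVP. On that measure, at the transition state, C4-N1 is less advanced than O5-C6.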